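Look at this reaction with me, and start with the groups on and next to its reacting atoms: `FC(F)[C@H:1]([CH:3]=[CH2:4])[O:2][C:8](C(F)(F)F)=[NH:9]>>FC(F)/[CH:1]=[CH:3]\[CH2:4][NH:9][C:8](C(F)(F)F)=[O:2]`. As drawn, from left to right, this step is a [3,3]-sigmatropic rearrangement of an allylic imidate to an amide (the Overman type). What sits at the reacting atoms on the left? C1 carries a hydrogen, a difluoromethyl group, the oxygen O2 and a vinyl group, whose inner carbon is C3 and whose methylene end is C4. C1 is a stereocentre as drawn. O2 links C1 to C8, and C8 bears a trifluoromethyl group and the imine nitrogen N9, which has one hydrogen. And on the right? You have an amide, with N9 attached through the methylene carbon C4 to a cis alkene that ends in the difluoromethyl group. Which bond is new? N9-C4 forms. Which bond is gone? O2-C1 breaks. Along O2, C8 and N9, C8-O2 rises to a double bond and N9-C8 drops to a single bond. Along C1, C3 and C4, C1-C3 rises to a double bond and C3-C4 drops to a single bond. On the right, C1 is an alkene carbon and the stereocentre is gone. Each reaction energy is taken between the reactant and the product, each at its lowest located minimum; the comparison is of electronic energies in the gas phase; one set of geometries, optimised at B3LYP-D3(BJ)/def2-SVP, serves both levels. From B3LYP-D3(BJ)/def2-SVP to B3LYP-D3(BJ)/def2-TZVP this step's reaction energy goes from -18.4 kcal/mol to -16.7 kcal/mol, a shift of +1.7 kcal/mol. Among the 279 steps counted for this class, the median shift is +1.6 kcal/mol, with eight of ten between +0.6 kcal/mol and +2.5 kcal/mol; this step, one of those counted, lies inside that span. As to a further step of the class, the estimate of the reaction energy at B3LYP-D3(BJ)/def2-TZVP is the value at B3LYP-D3(BJ)/def2-SVP plus 1.6 kcal/mol; the margin is 1.0 kcal/mol, as far as that span reaches from the median; it is the shift's spread that the margin measures: how near either level comes to the true value is another matter. Worked on this step, -18.4 kcal/mol plus 1.6 kcal/mol makes -16.8 kcal/mol, where B3LYP-D3(BJ)/def2-TZVP gives -16.7 kcal/mol; 0.1 kcal/mol apart, inside the margin.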